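The forecaster reasoned, on first seeing `C[CH:7]1C[C:8]1(N)[CH2:6][C:5](=O)O` beside `C[CH:7](C[C:8](N)=[CH2:6])[C:5](=O)O`, that the carboxyl carbon would hop across the three-membered ring while that ring opens. It thought of the step as a shift of a carboxyl group joined to a ring opening, and it expected the geometry of such a shift to be awkward when everything happens in one go. The barrier, it argued, should be high on that ground.

What the drawings themselves say is plain enough. C5 is the carboxyl carbon and hangs on the methylene C6. C6 sits on C8, the ring carbon that also bears the amino group. C7 is the ring carbon with the methyl group. In the product C5 is attached to C7, the ring is gone, and the amino carbon has a methylene double bond. So C7-C5 forms, C8-C7 breaks, C6-C5 breaks, and C8-C6 rises to a double bond. The four reacting atoms C5, C6, C8 and C7 make up a ring of four atoms at the transition state.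

The forecaster thought that the substituents would take some of the cost away. It reasoned that the nitrogen lone pair could feed into C8 as the ring bond stretches, and that C8 would then carry cation-like character which the nitrogen could steady. It pictured the carboxyl carbon as taking up the opposite charge while it would be partly bonded to both C6 and C7. To the forecaster the migrating group should bridge these two carbons at long range, so that both partial bonds to C5 would be stretched, with the breaking one expected to be somewhat the shorter of the two. It judged that opening the ring and gaining the enamine would leave the reaction about thermoneutral or somewhat exothermic, and that the transition state should therefore be central. With no solvent to ease a separation of charge, it expected the barrier to stay large.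

Now to the optimised saddle point, starting with the bond that is made. The structure has C7-C5 measuring 1.96 Å at the transition state, against C7-C5 measuring 1.52 Å at the product end of the path. On this new bond, the blind forecast of 2.25 Å for C7-C5 at the transition state came out 0.29 Å too long. The bond that C5 has to give up comes next: the calculation finds C6-C5 measuring 1.55 Å, beside C6-C5 measuring 1.51 Å at the reactant end of the path. The blind forecast of 2.15 Å for C6-C5 at the transition state came out 0.60 Å too long. The ring bond is the third one to look at, and here C8-C7 at the transition state, 2.13 Å, is longer than C6-C5, 1.55 Å.

How far has each bond come? A word on definitions: bond orders are Wiberg bond orders in the IAO basis and charges are IAO charges, at B3LYP-D3(BJ)/def2-SVP. By that yardstick C8-C7 has made 81% of its change in bond order at the transition state, and C7-C5 has made 57% of its change in bond order. For the old bond to the carboxyl carbon, C6-C5 has made 9% of its change in bond order. The motion over the top is described by a single imaginary frequency of 558i cm-1, and C7-C5 makes up 88% of the stretching of the three forming and breaking bonds in the imaginary mode. Over the set, on average the three forming and breaking bonds stand at 49% of their change in bond order at the transition state. As to where the saddle point lies between the two ends, the blind forecast that the transition state would be central holds: this is a central transition state.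

That leaves the energies. The convention is this: barriers are counted from the minimum at the reactant end of the path; unless something else is named they are given in electronic energy, in the gas phase, at M06-2X/def2-TZVP//B3LYP-D3(BJ)/def2-SVP. For the reaction as a whole the computed result is a reaction energy in electronic energy between the minima at the two ends of the path at M06-2X/def2-TZVP//B3LYP-D3(BJ)/def2-SVP in the gas phase that comes to -6.9 kcal/mol. The climb was checked with three functionals on one geometry: with the saddle point and the minima on both sides kept as optimised at B3LYP-D3(BJ)/def2-SVP, the barrier in electronic energy above the minimum at the reactant end of the path in the gas phase comes to 50.6 kcal/mol at B3LYP-D3(BJ)/def2-SVP, 52.3 kcal/mol at ωB97M-V/def2-TZVP and 54.0 kcal/mol at M06-2X/def2-TZVP. Concerning the height, the blind forecast of 44.0 kcal/mol for the barrier in electronic energy above the minimum at the reactant end of the path at M06-2X/def2-TZVP//B3LYP-D3(BJ)/def2-SVP in the gas phase came out 10.0 kcal/mol too low.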